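How high is the barrier for `c1ccc([N+:5](=[CH2:4])[O-:8])cc1.O=C(C(F)(F)F)[CH:1]=[CH2:2]>>O=C(C(F)(F)F)[C@H:1]1[CH2:4][N:5](c2ccccc2)[O:8][CH2:2]1`, and what does the transition state look like when the two partners meet?

The forecaster thought that the trifluoromethyl ketone would pull density out of the double bond of the alkene. That was its starting point, and I will come back to where it led once we have read the drawing together.

As drawn, from left to right, this step is a 1,3-dipolar cycloaddition of a nitrone to an alkene.

Partner A is `[CH2:4]=[N+:5]([O-:8])c1ccccc1`, which bears C4, N5 and O8, and partner B is `[CH2:2]=[CH:1]C(=O)C(F)(F)F`, which bears C1 and C2.

Now look at the atoms one at a time. C4 is the methylene end of partner A and is drawn doubly bonded to N5, and N5 carries the phenyl ring and O8. In partner B, C1 carries the trifluoroacetyl group and C2 is the terminal methylene end. Two bonds form, C4-C1 and O8-C2. No drawn bond breaks. C4-N5 drops to a single bond, and so does C1-C2. In the product, C1, C4, N5, O8 and C2 make up a ring of five atoms.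

Back to the forecaster, who had only these structures to work from. The forecaster expected substantial charge transfer from partner A to partner B. The forecaster concluded that the two new bonds should be unequal at the transition state. The forecaster pictured O8-C2, the bond to the terminal carbon, as the advanced one. The forecaster also pictured C4-C1, the bond to the substituted carbon, as lagging and longer. With both bonds still long, the transition state should be early. The forecaster judged the barrier from the structures too, with the activated alkene and the aryl nitrone as its grounds.

Keep those thoughts in mind, and let us go through the calculation one question at a time. Start with the shape of the path: along the path the bonds change in one stage, and the saddle point on it has a single imaginary frequency of 315i cm-1. Within that motion, C4-C1 makes up 54% of the stretching of the two forming bonds in the imaginary mode, and O8-C2 makes up 46% of the stretching of the two forming bonds in the imaginary mode.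

Now the lengths of the new bonds, taking the carbon-carbon bond to begin with. The optimised structure has C4-C1 at 2.37 Å at the transition state. The forecast of 2.35 Å for C4-C1 proved 0.02 Å too short, which counts as a hit. For scale, the closed ring has C4-C1 at 1.57 Å at the product end of the path.

The carbon-oxygen bond is the other side of the ring, and here the saddle point shows O8-C2 at 1.92 Å at the transition state. The forecast of 2.05 Å for O8-C2 proved 0.13 Å too long, which counts as a hit. Again for scale, the closed ring has O8-C2 at 1.44 Å at the product end of the path.

Lengths are one ruler, and bond orders are another. To use the second one we have to say what it is: bond orders are Wiberg bond orders in the IAO basis and charges are IAO charges, at B3LYP-D3(BJ)/def2-SVP. The new bonds stand at C4-C1 with a bond order of 0.27 at the transition state and O8-C2 with a bond order of 0.46. The bonds of the old frameworks read C4-N5 with a bond order of 1.43, C1-C2 with a bond order of 1.40 and N5-O8 with a bond order of 1.16.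

Put the new bonds on the scale of their whole change from one end of the path to the other. There, C4-C1 has made 27% of its change in bond order, and O8-C2 has made 45% of its change in bond order. The two forming bonds have made 36% of their change in bond order on average. On the position of the saddle point along the path, the blind forecast that the transition state would be early holds: this is an early transition state.

That brings us to energies, and the convention comes first: here the level is ωB97M-V/def2-TZVP//B3LYP-D3(BJ)/def2-SVP in the gas phase, energies are told in electronic energy and a barrier is measured from the complex of the two partners, save where something else is named. Begin with what it costs each partner to take up its shape at the saddle point. The electronic distortion energy of partner A at B3LYP-D3(BJ)/def2-SVP in the gas phase, 8.6 kcal/mol, and that of partner B, 8.5 kcal/mol, are about the same. Against that cost stands an electronic interaction energy of -21.6 kcal/mol between the two distorted partners at the transition state at B3LYP-D3(BJ)/def2-SVP in the gas phase.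

You can also ask how the frontier orbitals of the two partners line up. Here, the gap from the HOMO of partner A to the LUMO of partner B at B3LYP-D3(BJ)/def2-SVP, 3.5 eV, is smaller than the gap from the HOMO of partner B to the LUMO of partner A at B3LYP-D3(BJ)/def2-SVP, 6.4 eV.

Over the whole step, the calculation gives a -30.6 kcal/mol reaction energy in electronic energy between the minima at the two ends of the path at ωB97M-V/def2-TZVP//B3LYP-D3(BJ)/def2-SVP in the gas phase.

That leaves the question you opened with, and the answer is a barrier that comes to 7.3 kcal/mol in electronic energy above the complex of the two partners at ωB97M-V/def2-TZVP//B3LYP-D3(BJ)/def2-SVP in the gas phase. The blind forecast of 14.0 kcal/mol for the barrier in electronic energy above the complex of the two partners at ωB97M-V/def2-TZVP//B3LYP-D3(BJ)/def2-SVP in the gas phase proved 6.7 kcal/mol too high.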